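The question: which bonds change in this step, between which labelled atoms, and what margin belongs on a further step of its class?

In the reactant `COC(=O)C[C@@:9]1(c2ccccc2)[CH2:3][C:1](=O)[O:4]1`, C9 bears a phenyl group and a methylene carrying the methyl ester group, C3 is a methylene between C9 and C1, C1 bears a carbonyl oxygen, and O4 joins C1 to C9. These four atoms form a four-membered ring. The products are `COC(=O)C[C:9](c1ccccc1)=[O:4]`, a ketone in which C9 is the carbonyl carbon and O4 the carbonyl oxygen, and `O=[C:1]=[CH2:3]`, in which C3 is the methylene end and C1 the central carbon.

The step drawn here, read from left to right, is a [2+2] cycloreversion of a beta-lactone to a ketene and a carbonyl compound.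

Two bonds break: C3-C9 and O4-C1. No pair of atoms is newly joined on the product side; the new bonds are second bonds between atoms already joined in the ring. C3-C1 rises to a double bond. C9-O4 rises to a double bond. C9 has four neighbours in the reactant and three in the ketone, and its drawn stereocentre is gone. O4 has two neighbours in the reactant and one in the ketone. C3 has four neighbours in the reactant and three in the ketene, and C1 has three in the reactant and two in the ketene.

Electronic energies in the gas phase are used throughout; a reaction energy is the difference between the separate, relaxed molecules of the two sides; the geometries come from B3LYP-D3(BJ)/def2-SVP and stay the same at both levels.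

This step's reaction energy is 27.1 kcal/mol at B3LYP-D3(BJ)/def2-SVP and 21.1 kcal/mol at B3LYP-D3(BJ)/def2-TZVP: the reaction energy shifts by -6.0 kcal/mol.

In this class, with 167 steps counted, the shift has its median at -5.9 kcal/mol; -7.3 kcal/mol to -5.4 kcal/mol holds eight of ten; among those counted, this step lies inside that span.

For a further step in this class, take 5.9 kcal/mol off the value at B3LYP-D3(BJ)/def2-SVP, and the result estimates its reaction energy at B3LYP-D3(BJ)/def2-TZVP, give or take 1.4 kcal/mol (how far the span above reaches from its median); the margin is on the shift between the two levels alone, not on how accurate either level is.

Applied to this step, the rule turns 27.1 kcal/mol into 21.2 kcal/mol (less 5.9 kcal/mol); the calculation at B3LYP-D3(BJ)/def2-TZVP has 21.1 kcal/mol, a gap of 0.1 kcal/mol, inside the margin. With the geometries unchanged, a better level, ωB97M-V/def2-TZVP, gives this step a reaction energy of +28.5 kcal/mol.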